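In `C[C:4]#[N+:9][C-:6](Br)[C:1](C)=[O:8]`, a methyl group sits on C4, and C4-N9 is drawn as a triple bond. N9 bears the formal positive charge. Its other neighbour, C6, bears the formal negative charge and a bromine atom. Next to C6 stands C1, which carries a second methyl group and the carbonyl oxygen O8. The open chain thus has C4 at one end and O8 at the other, and these two atoms are the ones that become bonded, giving `C[c:4]1[n:9][c:6](Br)[c:1](C)[o:8]1`. The product is a five-membered ring and bears no formal charges. C4-O8 is the new bond. In the drawing, C4-N9 drops to a double bond, C1-O8 drops to a single bond and C6-C1 rises to a double bond. As drawn, from left to right, this step is a ring closure of a C-acyl nitrile ylide to an oxazole.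

How high is the barrier of this closure? From which starting point is it counted, what do other levels of theory give for the same saddle point, and what does a change of medium do to it? How far does the step lead once the ring has closed?

For the energies of this step, barriers are counted from the reactant at its lowest located minimum; unless something else is named they are given in electronic energy, in the gas phase, at ωB97M-V/def2-TZVP//B3LYP-D3(BJ)/def2-SVP. The closure of the ring has a barrier in electronic energy above the reactant at its lowest located minimum at ωB97M-V/def2-TZVP//B3LYP-D3(BJ)/def2-SVP in the gas phase that comes to 1.7 kcal/mol. The path also has a minimum at its reactant end, which serves as a starting point of its own. Counting from there, the closure has a barrier in electronic energy above the minimum at the reactant end of the path at ωB97M-V/def2-TZVP//B3LYP-D3(BJ)/def2-SVP in the gas phase that comes to 1.7 kcal/mol.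

The next variable is the level of theory. Keeping the structures of the saddle point and of the minima on both sides as B3LYP-D3(BJ)/def2-SVP gave them, the barrier in electronic energy above the reactant at its lowest located minimum in the gas phase is 2.9 kcal/mol at B3LYP-D3(BJ)/def2-SVP, 3.0 kcal/mol at B3LYP/6-31G(d), 2.4 kcal/mol at B3LYP-D3(BJ)/6-31G(d), 2.6 kcal/mol at PBE0-D3(BJ)/def2-SVP and 1.7 kcal/mol at ωB97M-V/def2-TZVP. Three of these values can also be stated as shifts against the level of the geometry. The first comparison leaves out the dispersion correction and swaps the basis set: in electronic energy in the gas phase, the change from B3LYP-D3(BJ)/def2-SVP to B3LYP/6-31G(d)//B3LYP-D3(BJ)/def2-SVP moves the barrier, counted from the reactant at its lowest located minimum, by 0.1 kcal/mol, which counts as about the same. The second comparison keeps the functional: in electronic energy in the gas phase, the change from B3LYP-D3(BJ)/def2-SVP to B3LYP-D3(BJ)/6-31G(d)//B3LYP-D3(BJ)/def2-SVP moves the barrier, counted from the reactant at its lowest located minimum, by 0.5 kcal/mol, which counts as about the same. The third comparison keeps the basis set: in electronic energy in the gas phase, the change from B3LYP-D3(BJ)/def2-SVP to PBE0-D3(BJ)/def2-SVP//B3LYP-D3(BJ)/def2-SVP moves the barrier, counted from the reactant at its lowest located minimum, by 0.3 kcal/mol, which counts as about the same.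

The medium comes last, with two continuum models for each of two solvents. Going from the gas phase to a conductor-like polarizable continuum model of acetonitrile at B3LYP-D3(BJ)/def2-SVP, in electronic energy, raises the barrier, counted from the reactant at its lowest located minimum, by 1.2 kcal/mol, and going from the gas phase to the SMD (solvation model based on density) continuum model of acetonitrile at B3LYP-D3(BJ)/def2-SVP, in electronic energy, raises the barrier, counted from the reactant at its lowest located minimum, by 1.3 kcal/mol. The second solvent brings two further shifts: going from the gas phase to a conductor-like polarizable continuum model of toluene at B3LYP-D3(BJ)/def2-SVP, in electronic energy, moves the barrier, counted from the reactant at its lowest located minimum, by 0.6 kcal/mol, which counts as about the same, and going from the gas phase to the SMD (solvation model based on density) continuum model of toluene at B3LYP-D3(BJ)/def2-SVP, in electronic energy, raises the barrier, counted from the reactant at its lowest located minimum, by 1.1 kcal/mol.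

There remains the question of where the step leads. The ring closure has a reaction energy in electronic energy between the minima at the two ends of the path at B3LYP-D3(BJ)/def2-SVP in the gas phase that comes to -41.9 kcal/mol. The same ring closure has a reaction energy in electronic energy between the minima at the two ends of the path at ωB97M-V/def2-TZVP//B3LYP-D3(BJ)/def2-SVP in the gas phase that comes to -50.5 kcal/mol.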